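A: The bonds at stake in `c12c(c(n([cH:8][n:5]1)CC(=O)[C@H]1NCC[C@@H]1O)=O)nccc2.[Br:9][CH2:6]C=C>>C1N[C@@H]([C@H](C1)O)C(=O)Cn1c(=O)c2c([n+:5]([CH2:6]C=C)[cH:8]1)cccn2.[Br-:9]` are N5-C6, the new bond, and C6-Br9, which breaks.

B: Where do those atoms stand?

A: N5 is a ring nitrogen of the substrate, bonded to C8, and C6 is the methylene carbon of the allyl bromide that carries Br9. The substrate holds other nitrogens as well, but the step as drawn joins N5 to C6. In the product N5 bears a positive formal charge and Br9 stands alone as bromide.

B: In kind, the step is a substitution of halide by the ring nitrogen of a pyridine-type ring. How high is its barrier, and how many numbers can that one saddle point carry?

A: We need one convention: the zero is the isolated molecules, in gas-phase electronic energy, except where stated. A neural network potential named OrbMol v2 provided the geometries and energies. On that footing this step has a barrier that comes to 27.9 kcal/mol above the isolated molecules, in electronic energy. The path started from one starting conformer.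

B: What comes with a change in the kind of energy?

A: The next kind on hand is free energy, with low modes after Grimme: each vibration's entropy lies between that of a harmonic oscillator and that of a free rotor, the softer the vibration the closer to the rotor, while zero-point energy and enthalpy stay harmonic. The step then has a barrier that comes to 42.1 kcal/mol above the isolated molecules, in free energy (Grimme's treatment of low modes, 298 K, 1 atm). The barrier from the isolated molecules climbs by 14.2 kcal/mol when free energy is used instead of electronic energy.

B: And the zero? Which other one does this step offer?

A: The count can also begin at the two partners held together. There the step has a barrier that comes to 34.9 kcal/mol above the partners' complex, in electronic energy.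

B: How far apart do the two zeros lie?

A: For this saddle point, the electronic barrier is 7.0 kcal/mol higher from the two partners' complex than from the separated molecules.

B: And in free energy?

A: The saddle point then carries a barrier that comes to 35.4 kcal/mol above the complex of the two partners, in free energy. The potential aims to copy ωB97M-V/def2-TZVPD.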